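Student: What happens in this silyl ketone, and how far apart do two kinds of calculation put the barrier of its step?

Tutor: Let us begin with what the drawing gives us, the groups on and next to the reacting atoms: `C[Si:5](C)(C)[CH2:3][C:9](Cc1ncco1)=[O:4]>>C[Si:5](C)(C)[O:4][C:9](Cc1ncco1)=[CH2:3]`. As drawn, from left to right, this step is a 1,3-shift of a silyl group from carbon to oxygen.

Take the reactant, `C[Si:5](C)(C)[CH2:3][C:9](=[O:4])Cc1ncco1`, one atom at a time. It is a ketone. Its carbonyl carbon C9 carries the oxygen O4 through a double bond and has two carbon neighbours. One neighbour is the methylene carbon C3, and C3 bears the silicon atom Si5. Si5 carries three methyl groups, and with them it forms a trimethylsilyl group. The other neighbour of C9 is a second methylene group, which links C9 to an oxazole ring. That ring has five members, among them one nitrogen and one oxygen, and the linking methylene group sits on the ring carbon between those two atoms. In the reactant, O4 is bonded to C9 alone.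

Four bonds change between the labelled atoms. Si5-O4 forms, and Si5-C3 breaks. C3-C9 rises to a double bond, and C9-O4 drops to a single bond.

The product, `[CH2:3]=[C:9](Cc1ncco1)[O:4][Si:5](C)(C)C`, is a silyl enol ether. O4 now bears the trimethylsilyl group, and C3 is a methylene end, joined to C9 by the new double bond. The oxazole ring and its linking methylene group stay on C9, drawn the same on both sides.

On geometries from B3LYP-D3(BJ)/def2-SVP throughout: electronic energies in the gas phase, with barriers from the reactant at its lowest located minimum. This step's barrier reads 36.2 kcal/mol at B3LYP-D3(BJ)/def2-SVP and 32.5 kcal/mol at ωB97M-V/def2-TZVP, a move by -3.7 kcal/mol. Its class, 118 steps computed alike, has a median of -3.5 kcal/mol for that change, with eight of ten from -4.1 kcal/mol to -2.7 kcal/mol: this step lies inside that span. In eight of ten or more of these steps the class's median, added to the barrier at B3LYP-D3(BJ)/def2-SVP, gave the barrier at ωB97M-V/def2-TZVP to within 0.8 kcal/mol: on a next step of the class computed alike allow for that much. For this step the sum is 32.7 kcal/mol and the barrier at ωB97M-V/def2-TZVP 32.5 kcal/mol: 0.2 kcal/mol apart, within the allowance; taken as it is, the barrier at B3LYP-D3(BJ)/def2-SVP misses that at ωB97M-V/def2-TZVP by 3.7 kcal/mol; this step is one of the 118 steps counted.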